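`N#Cc1ccc([C@@H:1]2[CH2:8][C:3](=O)[CH2:6]2)cc1`

Which of the bonds C8-C1, C6-C3, C1-C6 and C8-C3 have to be broken, and which have to be made, in `N#Cc1ccc([C@@H:1]2[CH2:8][C:3](=O)[CH2:6]2)cc1>>N#Cc1ccc([CH:1]=[CH2:6])cc1.O=[C:3]=[CH2:8]`? As drawn, from left to right, this step is a [2+2] cycloreversion of a cyclobutanone to a ketene and an alkene. On the left you have one molecule, `N#Cc1ccc([CH:1]2[CH2:8][C:3](=O)[CH2:6]2)cc1`: a four-membered carbon ring with a ketone group in it and a para-cyanophenyl group on the ring carbon across from the carbonyl carbon. On the right you have two molecules: `[CH2:6]=[CH:1]c1ccc(C#N)cc1`, an alkene with a vinyl group para to a cyano group on a benzene ring, and `[CH2:8]=[C:3]=O`, the ketene. Where do the labels sit? C3 is the carbonyl carbon, C1 is the ring carbon with the aryl group and one hydrogen, and C6 and C8 are the two methylene carbons of the ring. What is gone on the right? C8-C1 breaks and C6-C3 breaks, on opposite sides of the ring. And what is new? C1-C6 rises to a double bond, the vinyl group of the alkene, with C6 as its methylene end. C8-C3 rises to a double bond as well, in the ketene, with the oxygen on C3 and C8 as the methylene end. Look also at C1: you see it drawn with a stereo mark in the labelled reactant, but only the labels tell C6 from C8, so it is not a stereocentre, and the right side has no stereocentre either. Each reaction energy is the difference between the separate, relaxed molecules of the two sides: what the product side has, less what the reactant side has; throughout this class one molecule becomes two; everything here is at B3LYP-D3(BJ)/def2-SVP in the gas phase, the geometries and harmonic frequencies too. This step's reaction energy: 23.4 kcal/mol in electronic energy, 18.9 kcal/mol with zero-point energy; the correction is -4.5 kcal/mol. Every vibration keeps some energy even at absolute zero, its zero-point energy; one molecule ends as two, so some vibrations have turned into free motion, and the product side holds less zero-point energy. Class aside, over 8,144 computed steps in which one molecule becomes two, none larger than 24 non-hydrogen atoms, the correction has a median of -3.8 kcal/mol, and four in five lie between -5.0 kcal/mol and -2.4 kcal/mol; for a step whose class is not counted, that gives: electronic reaction energy less 3.8 kcal/mol, margin 1.4 kcal/mol. In this class by itself 53 steps are counted: a median correction of -4.6 kcal/mol, with four in five from -5.0 kcal/mol to -4.4 kcal/mol; this step lies inside that range. The class's rule gives a further step's reaction energy with zero-point energy as its electronic reaction energy less 4.6 kcal/mol, give or take 0.4 kcal/mol, as far as that range reaches from the median; such a margin covers the correction alone and says nothing of how accurate either reaction energy is. This step by the coarser rule: 19.6 kcal/mol, against 18.9 kcal/mol from the calculation, a gap of 0.7 kcal/mol, inside that rule's margin of 1.4 kcal/mol. The class's rule on this step: 23.4 kcal/mol less 4.6 kcal/mol gives 18.8 kcal/mol, 0.1 kcal/mol from the computed 18.9 kcal/mol, inside the class's margin of 0.4 kcal/mol; of the two the class's rule lands nearer.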